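The bonds to make and break can be read from the atom labels of the drawing: `COC(=O)CC[c:1]1[n:7][n:2][n:9](C)[n:6]1>>COC(=O)CC[C:1]#[N+:6][N-:9]C.[N:7]#[N:2]`. The step drawn here, read from left to right, is a loss of dinitrogen from a 2-substituted tetrazole to a nitrile imine. On the left stands one neutral molecule, `COC(=O)CC[c:1]1[n:7][n:2][n:9](C)[n:6]1`, built around a five-membered ring of one carbon and four nitrogens. On the right stand two molecules, `C[N-:9][N+:6]#[C:1]CCC(=O)OC` and `[N:7]#[N:2]`. Two bonds break, C1-N7 and N9-N2, and each of them is a ring bond. The new bonding on the product side lies between atoms that are already joined in the ring. N7 and N2, ring neighbours on the left, make up the dinitrogen on the right, and the bond between them is drawn there as a triple bond. Each of these two atoms held one of the broken bonds: N7 was joined to C1, and N2 to N9. C1, N6 and N9 form an open chain in the other product, in which C1-N6 is drawn as a triple bond. That chain carries formal charges as drawn, positive on N6 and negative on N9. C1 bears a side chain of two methylene groups that ends in a methyl ester, and N9 bears a methyl group. Geometries, harmonic frequencies and energies are all computed at B3LYP-D3(BJ)/def2-SVP in the gas phase; a reaction energy here is the product side's energy less the reactant side's, taken between the separate, relaxed molecules of the two sides; the class is one in which one molecule becomes two. This step's reaction energy: 28.2 kcal/mol in electronic energy, 23.0 kcal/mol with zero-point energy; the correction is -5.2 kcal/mol. Zero-point energy is what vibrations hold even at absolute zero; where one molecule splits, some of its vibrations turn into translation and rotation of the two parts, which takes from the product side's zero-point energy. Across all classes, over 8,144 computed steps in which one molecule becomes two (none larger than 24 non-hydrogen atoms), the correction has a median of -3.8 kcal/mol, and four in five lie between -5.0 kcal/mol and -2.4 kcal/mol; for any such step of a class not counted here: take 3.8 kcal/mol off its electronic reaction energy; margin 1.4 kcal/mol. Counting this class alone, 274 steps give a median correction of -5.2 kcal/mol, four in five between -5.4 kcal/mol and -4.8 kcal/mol; this step lies inside that range. The finer rule puts the reaction energy with zero-point energy of a further step of the class at its electronic reaction energy less 5.2 kcal/mol, margin 0.4 kcal/mol, as far as that range reaches from the median; neither margin says how accurate a reaction energy is at this level: each measures the spread of the correction. Worked on this step, the rule by the count of molecules gives 24.4 kcal/mol; computed: 23.0 kcal/mol; 1.4 kcal/mol apart, inside the count's margin of 1.4 kcal/mol. The class's rule on this step: 28.2 kcal/mol less 5.2 kcal/mol gives 23.0 kcal/mol, which is the computed value to the tenth; the nearer estimate is the class's.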